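`COC(=O)[C:3](/[CH:7]=[N:8]/C[Si](C)(C)C)=[N+:9]=[N-:6]`

Notes to self, reading off the drawing: a methyl ester sits on C3, with its carbonyl carbon bonded directly to that atom, and a trimethylsilylmethyl group sits on N8, with the silicon two bonds away from that nitrogen. The whole step, with labels on the reacting atoms: `COC(=O)[C:3](/[CH:7]=[N:8]/C[Si](C)(C)C)=[N+:9]=[N-:6]>>COC(=O)[c:3]1[cH:7][n:8](C[Si](C)(C)C)[n:6][n:9]1`. As drawn, from left to right, this step is a ring closure of an alpha-diazoimine to a 1,2,3-triazole. The left side is an open chain with no ring anywhere. Its diazo unit runs from C3 through N9 to N6, where N9 is the central nitrogen with a formal plus charge and N6 is the terminal nitrogen with a formal minus charge. C7 is a carbon with one hydrogen, joined to C3 by a single bond and drawn double to N8, the imine nitrogen. The right side is a neutral molecule with a five-membered ring of two carbons and three nitrogens. Its ring runs C3, C7, N8, N6, N9 and back to C3. The new bond is N8-N6, which joins the imine nitrogen to the terminal diazo nitrogen and closes the ring. No link between atoms is gone, and no atom enters or leaves, so left and right are isomers. With the ring written in localised bonds, C7-C3 rises to a double bond, and N8-C7 and C3-N9 each drop to a single bond. The formal charges on N9 and N6 are absent on the right. For both reaction energies the reactant side's energy is taken off the product side's: a difference between the reactant and the product, each at its lowest located minimum; throughout this class one molecule becomes another; the level is B3LYP-D3(BJ)/def2-SVP in the gas phase, for geometries and harmonic frequencies too; each species counts as an ideal gas at 1 atm, 298.15 K. For this step the calculation gives a reaction energy of -18.5 kcal/mol in electronic energy and of -15.6 kcal/mol in free energy: its correction is +2.9 kcal/mol. +1.5 kcal/mol is the entropy term by itself: with the count of molecules unchanged, translation carries over and rotation nearly so; zero-point energy and thermal enthalpy make up the other +1.4 kcal/mol of the correction. For the 14,077 computed steps of whatever class in which one molecule becomes another, the largest with 26 non-hydrogen atoms, the corrections centre on a median of 0.0 kcal/mol, with four in five between -1.7 kcal/mol and +2.8 kcal/mol; for a step whose class is not counted, that gives: the electronic reaction energy as it stands, margin 2.8 kcal/mol. Within the class, over 92 counted steps, the correction has its median at +3.1 kcal/mol; +2.3 kcal/mol to +3.7 kcal/mol holds four of five; this step lies inside that range. The class's rule gives a further step's reaction energy in free energy as its electronic reaction energy plus 3.1 kcal/mol, give or take 0.8 kcal/mol, that range's farthest reach from its median; such a margin covers the correction alone and says nothing of how accurate either reaction energy is. Worked on this step, the rule by the count of molecules keeps -18.5 kcal/mol; computed: -15.6 kcal/mol; 2.9 kcal/mol apart, outside the count's margin of 2.8 kcal/mol. By the class's rule the estimate is -18.5 kcal/mol plus 3.1 kcal/mol, or -15.4 kcal/mol: a gap of 0.2 kcal/mol to the computed -15.6 kcal/mol, inside that rule's margin of 0.8 kcal/mol; the nearer estimate is the class's.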